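Question: how high is the barrier for opening the three-membered ring of `C=N[C@@H]1[CH-][N+]1=C` to `C=N/C=C\N=C`, and what does the transition state look like?

The forecaster could see the two drawn structures, the list of bonds that change, and the level and medium of the calculation. It could see no energy, no length and no bond order. The structures as drawn, `C=N[C@@H:6]1[CH-:4][N+:3]1=[CH2:7]>>C=N/[CH:6]=[CH:4]\[N:3]=[CH2:7]`, show this. The reactant holds a ring of three atoms, C6, C4 and N3. C4 bears a formal negative charge, N3 bears a formal positive charge and carries the exocyclic methylene carbon C7, and C6 carries an imine substituent. C6-N3 breaks. C6-C4 rises to a double bond. The product is an open chain without formal charges.

The forecaster reasoned that the lone pair on C4 would flow toward C6 while the electrons of the breaking bond would end up on N3. It reasoned that the opening of the small ring and the cancelling of the two formal charges should release much energy. The forecaster argued that C4 was already well placed to push into the weakening bond. The forecaster concluded that the barrier should be low and that the transition state should look like the reactant. The breaking bond was expected to be stretched only moderately beyond a normal single bond, with the ring still recognizable.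

Now the calculation, beginning with geometry. The optimised reactant has a C6-N3 distance of 1.49 Å at the reactant end of the path, and the saddle point has a C6-N3 distance of 1.77 Å at the transition state. On that length, the forecast of 1.95 Å for C6-N3 was 0.18 Å too long.

The next question is how far the electrons have moved at that point. For what comes next, charges are IAO charges and bond orders are Wiberg bond orders in the IAO basis, at B3LYP-D3(BJ)/def2-SVP. The saddle point shows a C6-N3 bond order of 0.55 at the transition state and a C6-C4 bond order of 1.11. The exocyclic bond has a C7-N3 bond order of 1.59. Expressed as progress, C6-N3 has made 35% of its change in bond order. The nitrogen carries 0.03 e on N3 at the reactant end of the path and -0.06 e on N3 at the transition state. As for the course of the path, the path runs in one stage. Regarding the position of the saddle point along the path: the blind forecast that the transition state would be early holds: the saddle point is early.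

Last come the energies. Their convention: the level is M06-2X/def2-TZVP//B3LYP-D3(BJ)/def2-SVP in the gas phase and the energies are given in electronic energy, unless something else is named; a barrier is counted from the minimum at the reactant end of the path. The opening comes with a -53.1 kcal/mol reaction energy in electronic energy between the minima at the two ends of the path at M06-2X/def2-TZVP//B3LYP-D3(BJ)/def2-SVP in the gas phase. The climb to the saddle point comes out as a barrier of 10.8 kcal/mol in electronic energy above the minimum at the reactant end of the path at M06-2X/def2-TZVP//B3LYP-D3(BJ)/def2-SVP in the gas phase. The blind forecast of 8.0 kcal/mol for the barrier in electronic energy above the minimum at the reactant end of the path at M06-2X/def2-TZVP//B3LYP-D3(BJ)/def2-SVP in the gas phase was 2.8 kcal/mol too low.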